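`C[c:8]1[n:6][n:2](-c2cccc(C(=O)C(F)(F)F)c2)[c:5](=O)[o:3]1`

The bonds to be broken, C8-O3 and N2-C5, and the two bonds whose order changes, C8-N6 and C5-O3, stand in the labelled reaction `C[c:8]1[n:6][n:2](-c2cccc(C(=O)C(F)(F)F)c2)[c:5](=O)[o:3]1>>C[C:8]#[N+:6][N-:2]c1cccc(C(=O)C(F)(F)F)c1.O=[C:5]=[O:3]`. As drawn, from left to right, this step is a loss of carbon dioxide from a 1,3,4-oxadiazol-2(3H)-one to a nitrile imine. The reactant is a five-membered ring that runs C8, N6, N2, C5, O3 and back to C8, and as drawn it has no formal charges. C8 carries a methyl group and is bonded to N6 and O3. N6 carries no substituent and links C8 to N2. N2 carries an aryl group, a benzene ring with a trifluoroacetyl group in the meta position. C5 stands between N2 and O3 and carries an exocyclic carbonyl oxygen. O3 is the one oxygen atom in the ring. C8-O3 breaks, and N2-C5 breaks. These two cuts divide the five ring atoms into a set of three, C8, N6 and N2, and a set of two, C5 and O3. The bond between the two nitrogen atoms remains, and no bond forms between atoms that are unbonded in the reactant. The methyl group, the benzene ring and the trifluoroacetyl group keep all their bonds. In the open chain `C[C:8]#[N+:6][N-:2]c1cccc(C(=O)C(F)(F)F)c1`, C8 bears the methyl group and a triple bond to N6, N6 bears a formal positive charge, and N2 bears the aryl group and a formal negative charge. C5-O3 rises to a double bond, and in `O=[C:5]=[O:3]` C5 bears two doubly bonded oxygen atoms, O3 and the former carbonyl oxygen. Geometries from B3LYP-D3(BJ)/def2-SVP; on them electronic energies in the gas phase, barriers from the reactant at its lowest located minimum. From B3LYP-D3(BJ)/def2-SVP to B3LYP-D3(BJ)/def2-TZVP this step's barrier goes from 53.4 kcal/mol to 50.8 kcal/mol: by -2.6 kcal/mol. Over 54 steps of the class, computed alike, that change has a median of -2.6 kcal/mol; its middle eight tenths run from -3.3 kcal/mol to -2.5 kcal/mol: this step lies inside that span. For a next step of this class computed alike: add the class's median to the barrier at B3LYP-D3(BJ)/def2-SVP and allow for 0.7 kcal/mol: in eight of ten or more of these steps the sum lay that near the barrier at B3LYP-D3(BJ)/def2-TZVP. On this step itself 53.4 kcal/mol with the median added gives 50.8 kcal/mol, 0.0 kcal/mol from the 50.8 kcal/mol at B3LYP-D3(BJ)/def2-TZVP: within that allowance; taken as it is, the barrier at B3LYP-D3(BJ)/def2-SVP misses that at B3LYP-D3(BJ)/def2-TZVP by 2.6 kcal/mol; this step is itself among the 54 steps counted.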